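Look with me at the groups around the reacting atoms in this reaction: `C[CH:9]([NH:2][CH:4](N)N)[CH3:3]>>C/[CH:9]=[NH+:2]/[C-:4](N)N.[CH4:3]`. Its class: steps of two public data sets, computed anew, in which bonds between the same elements form, break and change their order in the same pattern. Now take the one reactant, `C[CH:9]([NH:2][CH:4](N)N)[CH3:3]`, atom by atom. What sits on C9? A hydrogen, an unlabelled methyl group, the methyl carbon C3 and the nitrogen N2: C9 is the central carbon of an isopropyl group. What sits on N2? One hydrogen, that isopropyl group through C9, and the carbon C4. And on C4? Two amino groups, the nitrogen N2 and the hydrogen H4. You start with one molecule and end with two, so a bond of the skeleton has to break. Which one? It is C9-C3, and the methyl carbon C3 parts from C9. Where does C3 end up? Look at the small product, `[CH4:3]`: this is methane, and C3 now holds the former H4. So C3-H4 forms and C4-H4 breaks, and H4 passes from C4 to C3. That makes two bonds that break and one that forms. At the saddle point the reacting atoms form a ring of five atoms: C3, H4, C4, N2 and C9. What is new in the other product, `C/[CH:9]=[NH+:2]/[C-:4](N)N`? C9-N2 rises to a double bond. N2 keeps its hydrogen and now bears a formal positive charge, and C4, with its two amino groups, bears a formal negative charge. Counted from the minimum at the reactant end of the path: electronic energies, gas phase, geometries from B3LYP-D3(BJ)/def2-SVP throughout. The barrier of this step: 83.9 kcal/mol at M06-2X/def2-TZVP; 84.1 kcal/mol at ωB97M-V/def2-TZVP; the move, +0.2 kcal/mol. For that change the class's median is +0.3 kcal/mol over 48 steps computed alike; eight of ten lie between -0.4 kcal/mol and +1.1 kcal/mol; this step lies inside that span. A small median move, +0.3 kcal/mol: what counts on a next step of this class computed alike is the allowance, 0.8 kcal/mol around the barrier at M06-2X/def2-TZVP with the median added: it held in eight of ten or more of these steps. On this step itself 83.9 kcal/mol with the median added gives 84.2 kcal/mol, 0.1 kcal/mol from the 84.1 kcal/mol at ωB97M-V/def2-TZVP: within that allowance; without the median added the miss is 0.2 kcal/mol; this step is itself among the 48 steps counted.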